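Read as drawn, `C=C/[CH:6]=[C:9](C(C)(C)C)\[CH:3]=[CH:2]/[CH3:5]>>C=C[CH2:6]/[C:9](C(C)(C)C)=[CH:3]\[CH:2]=[CH2:5]` places the migrating atom H5 on C5, a methyl carbon attached to C2. C2 and C3 each carry one hydrogen and are joined by a double bond. C3 is attached to C9, which bears the tert-butyl group, and C9 is joined by a double bond to C6. C6 bears a vinyl group and is the carbon that receives H5. The tert-butyl group thus stands between the two ends of the reacting chain, and the vinyl group stands on one of those ends.

H5-C5 breaks and H5-C6 forms. C5-C2 rises to a double bond, and so does C3-C9. C2-C3 drops to a single bond, and so does C9-C6. As drawn, from left to right, this step is a [1,5]-sigmatropic hydrogen shift.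

The structures fix which bonds change, and they carry no energy. The calculation located the saddle point and the minima on both sides at B3LYP-D3(BJ)/def2-SVP in gas phase, and every other level discussed here is a single point on those geometries. How high is the barrier for carrying H5 from C5 to C6 at each of these levels? How far does the number differ from one level to another? What reaction energy belongs to each? As a convention for what follows, unless something else is named, an energy here is an electronic energy at B3LYP-D3(BJ)/def2-SVP in the gas phase and a barrier is counted from the reactant at its lowest located minimum.

The shifts come first, beginning with the two levels that share a functional with the geometry's own. With B3LYP-D3(BJ)/def2-SVP as the reference, B3LYP/def2-SVP//B3LYP-D3(BJ)/def2-SVP gives a barrier, counted from the reactant at its lowest located minimum, that is 1.6 kcal/mol higher, in electronic energy in the gas phase. Now the basis set changes: with B3LYP-D3(BJ)/def2-SVP as the reference, B3LYP-D3(BJ)/6-31G(d)//B3LYP-D3(BJ)/def2-SVP gives a barrier, counted from the reactant at its lowest located minimum, that is 1.6 kcal/mol higher, in electronic energy in the gas phase. A second functional enters next, first on the basis set of the reference: with B3LYP-D3(BJ)/def2-SVP as the reference, PBE0-D3(BJ)/def2-SVP//B3LYP-D3(BJ)/def2-SVP gives a barrier, counted from the reactant at its lowest located minimum, that is 1.7 kcal/mol lower, in electronic energy in the gas phase. On a different basis set, with B3LYP-D3(BJ)/def2-SVP as the reference, PBE0-D3(BJ)/def2-TZVP//B3LYP-D3(BJ)/def2-SVP moves the barrier, counted from the reactant at its lowest located minimum, by no more than 0.6 kcal/mol, in electronic energy in the gas phase: the two values count as about the same. The remaining level carries a third functional and a basis set of its own: with B3LYP-D3(BJ)/def2-SVP as the reference, ωB97X-D/6-311+G(d,p)//B3LYP-D3(BJ)/def2-SVP gives a barrier, counted from the reactant at its lowest located minimum, that is 3.3 kcal/mol higher, in electronic energy in the gas phase.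

For the barriers themselves, in the same order of levels, keeping the structures of the saddle point and of the minima on both sides as B3LYP-D3(BJ)/def2-SVP gave them, the barrier in electronic energy above the reactant at its lowest located minimum in the gas phase is 38.9 kcal/mol at B3LYP-D3(BJ)/def2-SVP, 40.5 kcal/mol at B3LYP/def2-SVP, 40.5 kcal/mol at B3LYP-D3(BJ)/6-31G(d), 37.2 kcal/mol at PBE0-D3(BJ)/def2-SVP, 38.3 kcal/mol at PBE0-D3(BJ)/def2-TZVP and 42.2 kcal/mol at ωB97X-D/6-311+G(d,p).

The same six levels also give an energy for the whole step. The geometry's own level yields a reaction energy of 5.7 kcal/mol at B3LYP-D3(BJ)/def2-SVP in the gas phase, in electronic energy, between the reactant and the product, each at its lowest located minimum. The two levels that share its functional yield a reaction energy of 5.3 kcal/mol at B3LYP/def2-SVP//B3LYP-D3(BJ)/def2-SVP in the gas phase, in electronic energy, between the reactant and the product, each at its lowest located minimum and a reaction energy of 6.2 kcal/mol at B3LYP-D3(BJ)/6-31G(d)//B3LYP-D3(BJ)/def2-SVP in the gas phase, in electronic energy, between the reactant and the product, each at its lowest located minimum. The second functional yields a reaction energy of 6.0 kcal/mol at PBE0-D3(BJ)/def2-SVP//B3LYP-D3(BJ)/def2-SVP in the gas phase, in electronic energy, between the reactant and the product, each at its lowest located minimum and a reaction energy of 5.5 kcal/mol at PBE0-D3(BJ)/def2-TZVP//B3LYP-D3(BJ)/def2-SVP in the gas phase, in electronic energy, between the reactant and the product, each at its lowest located minimum. Closing the series, the remaining level carries a reaction energy of 4.7 kcal/mol at ωB97X-D/6-311+G(d,p)//B3LYP-D3(BJ)/def2-SVP in the gas phase, in electronic energy, between the reactant and the product, each at its lowest located minimum.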